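`C/[CH:5]=[C:4](/N)N[C:2](O)=[O:7]`

An amino group and a nitrogen link sit on C4, a methyl group and a hydrogen on C5, and a hydroxyl group and that same nitrogen on C2, as the reaction is drawn: `C/[CH:5]=[C:4](/N)N[C:2](O)=[O:7]>>C[C@@H:5]1[O:7][C@:2]2(O)N[C@@:4]21N`. The steps of one class all share one pattern of changing bonds between the same elements; in this step a carbon-carbon bond forms, a carbon-oxygen bond forms, a carbon-carbon double bond becomes a single bond and a carbon-oxygen double bond becomes a single bond; the members are steps that start from one molecule, taken from a public data set and computed anew. The sorting looks at the changing bonds and at which of them share an atom, at nothing beyond in the molecule; the members hold up to 9 non-hydrogen atoms. The reactant is an open-chain carbamic acid whose nitrogen is attached to an alkene at C4, with C5 as the other alkene carbon. C2 and O7 make up the carbonyl group of the acid, and C2 and C4 are linked through the nitrogen. Two bonds form: C2-C4 joins the carbonyl carbon to the alkene carbon bearing the amino group, and C5-O7 joins the carbonyl oxygen to the alkene carbon bearing the methyl group. C4-C5 drops to a single bond, and C2-O7 drops to a single bond. At the saddle point the reacting atoms form a ring of four atoms. The product is a bicycle, in which a four-membered ring of C2, C4, C5 and O7 shares the C2-C4 bond with a three-membered ring closed by the nitrogen. O7 is now a ring ether oxygen, and C2, C4 and C5 are drawn as stereocentres. Geometries from B3LYP-D3(BJ)/def2-SVP; on them electronic energies in the gas phase, barriers from the minimum at the reactant end of the path. From M06-2X/def2-TZVP to ωB97M-V/def2-TZVP this step's barrier goes from 98.3 kcal/mol to 95.9 kcal/mol: by -2.4 kcal/mol. For that change the class's median is -1.8 kcal/mol over 118 steps computed alike; eight of ten lie between -2.7 kcal/mol and -0.7 kcal/mol; this step lies inside that span. The barrier at ωB97M-V/def2-TZVP of a next step computed alike is estimated by its barrier at M06-2X/def2-TZVP with the class's median added, give or take 1.1 kcal/mol: in the class itself that held for eight of ten or more of the steps. This step's own barriers, 98.3 kcal/mol at M06-2X/def2-TZVP and 95.9 kcal/mol at ωB97M-V/def2-TZVP, differ by 2.4 kcal/mol; once the median is added the distance is 0.6 kcal/mol (the sum: 96.5 kcal/mol): within the allowance. This step is itself among the 118 steps counted.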